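`CC(C)[C:1]#[N+:2][O-:5].CC[C:4]#[C:8]C>>CC[c:4]1[c:1](C(C)C)[n:2][o:5][c:8]1C`

`CC(C)[C:1]#[N+:2][O-:5].C[C:8]#[C:4]Br>>CC(C)[c:1]1[n:2][o:5][c:8](C)[c:4]1Br`

Each of the two reactions drawn here, read from left to right, is a 1,3-dipolar cycloaddition of a nitrile oxide to an alkyne.

Both the ethyl member and the bromo member start from the same nitrile oxide: an isopropyl group on C1, a triple bond C1-N2, a positive charge on N2 and a negative charge on O5. Each partner is an internal alkyne with its triple bond between C4 and C8 and a methyl group on C8. The bond work is the same on both sides: a new bond C1-C4 forms, and a new bond O5-C8 forms. As drawn, no bond breaks; C1-N2, N2-O5 and C4-C8 stay in place as bonds of the ring. The one group that differs stands on C4. In the ethyl member C4 carries an ethyl group, and in the bromo member it carries a bromine atom. C4 is one of the atoms that gains a bond, which puts the changed group directly on a reacting atom. The products are isoxazoles, rings of five atoms running C1, N2, O5, C8, C4. Each has the isopropyl group on C1 and the methyl group on C8, and the ethyl group or the bromine atom remains on C4.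

The energies in both media rest on the geometries optimised in the gas phase; the zero of both barriers is the separated molecules; a gap is called only where it is larger than 1.0 kcal/mol; the numbers compared are electronic energies at B3LYP-D3(BJ)/def2-SVP.

In the gas phase the calculation gives 12.1 kcal/mol for the ethyl member and 10.0 kcal/mol for the bromo member, a gap of 2.1 kcal/mol with the bromo member as the lower.

In a conductor-like polarizable continuum model of toluene one finds a barrier of 13.2 kcal/mol for the ethyl member and of 11.5 kcal/mol for the bromo member; the gap is 1.7 kcal/mol, and the lower barrier is the bromo member's.

With the change of medium the ethyl member's barrier moves by +1.1 kcal/mol and the bromo member's by +1.5 kcal/mol; the gap between the two, counted as the bromo member's barrier less the ethyl member's, changes from -2.1 kcal/mol to -1.7 kcal/mol, by 0.4 kcal/mol.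

Over 244 counted pairs, made of 171 reactions of this class, a gap moves by 0.2 kcal/mol in the median where a barrier moves by 1.1 kcal/mol (sizes alone), and by 0.5 kcal/mol or less in eight pairs of ten; of the 130 pairs with a called gap in the gas phase the order is the same in the conductor-like model of toluene for 116, the other way round for none and too close to call for 14; this pair is one of those counted.

With a further pair of the class in view, carry the gap over from the gas phase to the conductor-like model of toluene unchanged and allow 0.5 kcal/mol, which covers eight cases of ten; a single barrier is another matter: its median move, 1.1 kcal/mol, is at least twice the gap's, 0.2 kcal/mol; none of these numbers says how accurate the continuum model is.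

The gap of this pair moves by 0.4 kcal/mol, which lies within the 0.5 kcal/mol that covers eight cases of ten; the bromo member has the lower barrier in the gas phase and in the conductor-like model of toluene alike: the order holds.

How often such an estimate holds was counted on some computed cases of the class; for further cases it may hold less often.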